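What could the forecaster see, and what could it not? It had the structures, the bonds that change, the level and the medium. The numbers of the calculation stayed hidden from it. The step as drawn is `C[C:8](=O)[O:2]/[C:7](C)=[CH:1]\[C:4](c1cccc(C#N)c1)=[O:5]>>C[C:8](=O)[O:5]/[C:4](c1cccc(C#N)c1)=[CH:1]\[C:7](C)=[O:2]`. As drawn, from left to right, this step is a 1,5-shift of an acyl group between the two oxygens of an enol ester of a 1,3-dicarbonyl compound.

Read the left side with care. The acetyl carbon C8 is bonded to O2, and O2 is bonded to C7. C7 carries a methyl group and is double-bonded to C1. C1 is joined to C4, which bears the aryl ring with its cyano group and the ketone oxygen O5. On the right side C8 stands on O5, C4 is double-bonded to C1, and C7 is a ketone carbon with O2 as its oxygen. So O5-C8 forms and O2-C8 breaks. In the same step C4-C1 and C7-O2 each rise to a double bond, while O5-C4 and C1-C7 each drop to a single bond.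

What would that take? The forecaster pictured C8 passing between the two oxygens with both carbon-oxygen bonds partial. It reasoned that C8 must give up part of its carbonyl conjugation on the way. The forecaster expected the barrier to come from that loss and from the cyclic array that the shift has to form. It guessed a figure for the barrier from that cost. The forecaster reasoned that the cyano group would make O5 a weaker nucleophile toward C8. The forecaster expected O2-C8 and O5-C8 to be stretched to similar lengths at the saddle point, with O5-C8 slightly the longer. The forecaster judged that the transition state would be central.

Now for what has to be known, one item at a time. Any energy needs its terms stated: energies are given in electronic energy at ωB97M-V/def2-TZVP//B3LYP-D3(BJ)/def2-SVP in the gas phase, unless something else is named, and a barrier is counted from the reactant at its lowest located minimum. How do the two sides of the step compare? For them the calculation arrives at a reaction energy in electronic energy between the separate, relaxed molecules of the two sides at ωB97M-V/def2-TZVP//B3LYP-D3(BJ)/def2-SVP in the gas phase that comes to 0.6 kcal/mol.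

The climb is the next unknown. The calculation gives a 14.0 kcal/mol barrier in electronic energy above the reactant at its lowest located minimum at ωB97M-V/def2-TZVP//B3LYP-D3(BJ)/def2-SVP in the gas phase. The blind forecast of 27.0 kcal/mol for the barrier in electronic energy above the reactant at its lowest located minimum at ωB97M-V/def2-TZVP//B3LYP-D3(BJ)/def2-SVP in the gas phase was 13.0 kcal/mol too high.

Where do the atoms stand at the top of that climb? Take the bond that has to break. It begins with O2-C8 measuring 1.39 Å at the reactant end of the path. The optimised structure has O2-C8 measuring 1.76 Å at the transition state. The forecast of 1.88 Å for O2-C8 was 0.12 Å too long, which counts as a hit.

Then comes the bond that forms. It ends the path with O5-C8 measuring 1.40 Å at the product end of the path. Going back along the path, the calculation has O5-C8 measuring 1.75 Å at the transition state. The forecast of 1.94 Å for O5-C8 was 0.19 Å too long. Set side by side, O5-C8 at the transition state, 1.75 Å, and O2-C8, 1.76 Å, are about the same.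

Does a distance tell how much of a bond remains? For that a further measure has to be named: bond orders are Wiberg bond orders in the IAO basis and charges are IAO charges, at B3LYP-D3(BJ)/def2-SVP. The saddle point has O5-C8 with a bond order of 0.47 at the transition state and O2-C8 with a bond order of 0.46. The carbon-oxygen bonds of the backbone show C7-O2 with a bond order of 1.41 and O5-C4 with a bond order of 1.37. Its carbon-carbon bonds show C4-C1 with a bond order of 1.35 and C1-C7 with a bond order of 1.34.

What of the charges on the three atoms of the transfer? The carbon in transit pairs a charge of 0.54 e on C8 at the reactant end of the path with a charge of 0.55 e on C8 at the transition state. The oxygen that receives it pairs a charge of -0.44 e on O5 at the reactant end of the path with a charge of -0.40 e on O5 at the transition state. The oxygen that gives it up pairs a charge of -0.33 e on O2 at the reactant end of the path with a charge of -0.39 e on O2 at the transition state.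

Does the path pause anywhere on the way? The path runs in one stage, and along the path O2-C8 and O5-C8 change together.

One question remains: how far has each bond travelled at the saddle point? O2-C8 stands at 53% of its change in bond order at the transition state, and O5-C8 stands at 48% of its change in bond order. On average the two forming and breaking bonds stand at 51% of their change in bond order, and the calculation assigns a synchronicity of 0.95 at the transition state. The blind forecast that the transition state would be central holds: the saddle point is central.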